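Read off the drawing, the six-membered ring of `Clc1ccccc1-[c:1]1[n:4][n:2][cH:6][n:11][n:7]1` holds four nitrogen atoms and two carbon atoms, C1 and C6. C1 carries the ortho-chlorophenyl group, while C6 carries only hydrogen. Each of these carbons sits between two ring nitrogens: C1 between N4 and N7, C6 between N2 and N11. In the partner `FC(F)(F)C(F)(F)[CH:9]=[CH2:8]`, C9 bears the pentafluoroethyl group and C8 is a methylene end. The reaction as drawn is `Clc1ccccc1-[c:1]1[n:4][n:2][cH:6][n:11][n:7]1.FC(F)(F)C(F)(F)[CH:9]=[CH2:8]>>FC(F)(F)C(F)(F)[C@H:9]1[C@:1]2(c3ccccc3Cl)[N:4]=[N:2][C@@H:6]([N:11]=[N:7]2)[CH2:8]1`. As drawn, from left to right, this step is a Diels-Alder reaction of an azine with an alkene or allene. The drawing joins C1 to C9 and C6 to C8: C1-C9 forms and C6-C8 forms, so two bonds form and a bicyclic product arises. C9-C8 drops to a single bond. N4-N2 rises to a double bond, and N7-N11 rises to a double bond.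

From these structures the forecaster reasoned that the pentafluoroethyl group would lower the electron-donating ability of the alkene. It reasoned that this would weaken the orbital match with the electron-poor ring and would raise the barrier. The chloroaryl group should help slightly by withdrawing electron density. The forecaster expected C6-C8 to change before C1-C9, because C6 and C8 would be the more accessible pair of atoms. The forecaster expected the transition state to be early, since a step of this type should release much energy. It expected a path in one stage, with a single transition state and no plateau.

Unless something else is named, barriers are counted from the complex of the two partners and given in electronic energy, in the gas phase, at B3LYP-D3(BJ)/def2-SVP, and charges are IAO charges and bond orders are Wiberg bond orders in the IAO basis. The distances to watch are those of C1-C9 and C6-C8: the point at 3% of the stretch of the path in which the bonds change has an electronic energy at B3LYP-D3(BJ)/def2-SVP in the gas phase of 7.4 kcal/mol above the complex of the two partners, with 2.67 Å for C1-C9 (bond order 0.05), 2.58 Å for C6-C8 (0.06). Where does the transition state lie? 53% of the stretch of the path in which the bonds change lies before the transition state. The blind forecast that the transition state would be early holds: judged by how far the bond changes have come, the transition state is early.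

How high does the transition state stand? The climb comes out as a 20.0 kcal/mol barrier in electronic energy above the complex of the two partners at ωB97M-V/def2-TZVP//B3LYP-D3(BJ)/def2-SVP in the gas phase. For the path itself the figure is a 17.0 kcal/mol barrier in electronic energy above the complex of the two partners at B3LYP-D3(BJ)/def2-SVP in the gas phase. The blind forecast of 19.0 kcal/mol for the barrier in electronic energy above the complex of the two partners at B3LYP-D3(BJ)/def2-SVP in the gas phase proved 2.0 kcal/mol too high, which counts as a hit.

Next comes the sequence of the two new bonds. C6-C8 has made half of its change by 55% of the stretch of the path in which the bonds change, and C1-C9 has made half of its change by 64% of that stretch. The blind forecast that C6-C8 would change before C1-C9 along the path has the numbers leaning its way: they put C6-C8 ahead, though not by enough on every measure for a firm call. The shape of the profile remains. The forecast that the path would run in one stage holds: the path runs in one stage.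

Attention stays on C1-C9 and C6-C8 at the next point: the point at 96% of the stretch of the path in which the bonds change has an electronic energy at B3LYP-D3(BJ)/def2-SVP in the gas phase of 4.0 kcal/mol below the complex of the two partners, with 1.80 Å for C1-C9 (bond order 0.81), 1.58 Å for C6-C8 (0.92). From the point at 96% of that stretch the energy has 9.7 kcal/mol yet to fall to the minimum at the product end of the path. The whole step has a -13.7 kcal/mol reaction energy in electronic energy between the minima at the two ends of the path at B3LYP-D3(BJ)/def2-SVP in the gas phase.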